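`[CH3:4][OH:3].CC(C)[N:2]=[CH2:7]`

Question: when methanol hands two hydrogens to four imines that differ only in the group on N2, how high is the barrier for each member, and what else changes from member to member along with it?

Answer: in every member C7 is a bare methylene end with a double bond to N2, and N2 carries the one group that varies. The other reactant is the same throughout, `[CH3:4][OH:3]`, in which C4 bears H4 and O3 bears H3. The isopropyl member can stand as the model for all four: `[CH3:4][OH:3].CC(C)[N:2]=[CH2:7]>>[CH2:4]=[O:3].CC(C)[NH:2][CH3:7]`. Two bonds form and two break. H4-C7 forms and H3-N2 forms, while H4-C4 breaks and O3-H3 breaks. C4-O3 rises to a double bond and C7-N2 drops to a single bond. One product is formaldehyde, `C=O`, in every member, and the other is the secondary amine that keeps the group on N2, here `CNC(C)C`.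

What differs sits on N2. The isopropyl group in `[CH2:7]=[N:2]C(C)C` joins N2 through a saturated carbon that bears two methyl groups. The 4-chlorophenyl group in `[CH2:7]=[N:2]c1ccc(Cl)cc1` joins N2 through a ring carbon, with chlorine at the ring position opposite. The (methoxycarbonyl)methyl group in `[CH2:7]=[N:2]CC(=O)OC` joins N2 through a methylene, and the ester group stands on that methylene. The 3,5-difluorophenyl group in `[CH2:7]=[N:2]c1cc(F)cc(F)c1` again joins N2 through a ring carbon, with a fluorine at each meta position. As drawn, the four fall into two pairs: an aryl ring on N2 in the 4-chlorophenyl and 3,5-difluorophenyl members, a saturated carbon on N2 in the isopropyl and (methoxycarbonyl)methyl members. In every member the varied group is bonded to N2 and reaches C7 only through N2, while C4 and O3 belong to the other molecule.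

What ordering of the barriers should these groups give? The forecaster reasoned that the hydride motion would be the demanding part of the transfer. It thought that negative charge would build on the carbon-nitrogen unit as the hydride arrived at C7. The forecaster argued that groups pulling electron density from N2 would stabilise that charge and lower the barrier. The isopropyl group was expected to act as a plain alkyl donor and to give the highest barrier. The forecaster judged that the (methoxycarbonyl)methyl group would withdraw only through its methylene and would come below isopropyl but above both aryl members. An aryl ring on N2 was expected to spread the incoming charge over the ring, and the forecaster thought that this would outweigh a remote ester. Two meta fluorines should withdraw more strongly than one para chlorine, so the forecaster expected that the 3,5-difluorophenyl member would have the lowest barrier, with the 4-chlorophenyl member next.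

Energies enter at this point. The level is ωB97M-V/def2-TZVP//B3LYP-D3(BJ)/def2-SVP in the gas phase and the energies are given in electronic energy, unless something else is named; a barrier is counted from the separated molecules.

Now the barriers. The blind forecast that the barriers would rise in the order the 3,5-difluorophenyl member, the 4-chlorophenyl member, the (methoxycarbonyl)methyl member and the isopropyl member does not hold: in rising order of the barrier in electronic energy above the separated molecules at ωB97M-V/def2-TZVP//B3LYP-D3(BJ)/def2-SVP in the gas phase: the (methoxycarbonyl)methyl member, 27.5 kcal/mol; the 3,5-difluorophenyl member, 28.8 kcal/mol, and the 4-chlorophenyl member, 28.9 kcal/mol, about the same; the isopropyl member, 30.1 kcal/mol. The series covers a range of 2.6 kcal/mol between the lowest and the highest value of the barrier in electronic energy above the separated molecules at ωB97M-V/def2-TZVP//B3LYP-D3(BJ)/def2-SVP in the gas phase in the series.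

Which other quantity changes from member to member along with the barrier? The first candidate is the energy of the whole reaction, taken between the two sides. In rising order of the reaction energy in electronic energy between the separate, relaxed molecules of the two sides at ωB97M-V/def2-TZVP//B3LYP-D3(BJ)/def2-SVP in the gas phase: the 3,5-difluorophenyl member, -7.8 kcal/mol; the (methoxycarbonyl)methyl member, -6.3 kcal/mol, and the 4-chlorophenyl member, -6.3 kcal/mol, about the same; the isopropyl member, -2.0 kcal/mol.

Next come the bonds at the transition state, and here bond orders are Wiberg bond orders in the IAO basis, at B3LYP-D3(BJ)/def2-SVP. The location of that point along the reaction comes before any single bond: the transition state is central in all four members.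

How evenly do the bonds change in each member? The transition states carry a synchronicity of 0.80 at the transition state of the isopropyl member and a synchronicity of 0.83 at the transition state of the 4-chlorophenyl member. Beside these stand a synchronicity of 0.83 at the transition state of the (methoxycarbonyl)methyl member and a synchronicity of 0.84 at the transition state of the 3,5-difluorophenyl member.

The two new bonds to hydrogen can also be followed as distances. The optimised structures have 1.54 Å for H4-C7 and 1.13 Å for H3-N2 at the transition state of the isopropyl member and 1.51 Å for H4-C7 and 1.16 Å for H3-N2 at the transition state of the 4-chlorophenyl member. The remaining pair of members has 1.52 Å for H4-C7 and 1.16 Å for H3-N2 at the transition state of the (methoxycarbonyl)methyl member and 1.51 Å for H4-C7 and 1.17 Å for H3-N2 at the transition state of the 3,5-difluorophenyl member.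

What remains is each member's own picture, beginning with the isopropyl member and its two bonds at N2 and O3. There, H3-N2 has made 64% of its change in bond order at the transition state of the isopropyl member, and O3-H3 has made 66% of its change in bond order. At the transition state of the isopropyl member, O3-H3 and H3-N2 are about equally far along. On the side of H4, H4-C7 has made 34% of its change in bond order at the transition state of the isopropyl member, and H4-C4 has made 36% of its change in bond order.

The 4-chlorophenyl member comes next, and the bond to ask about is the one at N2. In this member H3-N2 has made 62% of its change in bond order at the transition state of the 4-chlorophenyl member. At the transition state of the 4-chlorophenyl member, H3-N2 is further along than H4-C7. Over all four bonds, the four forming and breaking bonds have made 50% of their change in bond order on average at the transition state of the 4-chlorophenyl member.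

For the (methoxycarbonyl)methyl member the question is the same, now put to the hydrogen that travels between the two carbons. At the transition state of the (methoxycarbonyl)methyl member, H4-C4 and H4-C7 are about equally far along. The figures for that hydrogen are these: H4-C7 has made 36% of its change in bond order at the transition state of the (methoxycarbonyl)methyl member, and H4-C4 has made 37% of its change in bond order.

The 3,5-difluorophenyl member is the last to look at, through the bond that breaks at O3. Here O3-H3 has made 61% of its change in bond order at the transition state of the 3,5-difluorophenyl member. O3-H3 is further along than H4-C4 at the transition state of the 3,5-difluorophenyl member. Across the four forming and breaking bonds of this member, the figure is plain: the four forming and breaking bonds have made 49% of their change in bond order on average at the transition state of the 3,5-difluorophenyl member.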